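Which bonds change in `C/[CH:6]=[CH:3]\N.[H]/N=[CH:8]/[O:1]C>>[H]/N=[CH:8]/[CH:3](N)[CH:6](C)[O:1]C`, and what does the barrier of this step say for a next step of its class? In the enamine `C/[CH:6]=[CH:3]\N` the amino group sits on C3 and the methyl group on C6, the two carbons of the double bond; in methyl formimidate, `[H]/N=[CH:8]/[O:1]C`, C8 carries one hydrogen, a double bond to a nitrogen that bears hydrogen, and the methoxy oxygen O1. The steps of one class all share one pattern of changing bonds between the same elements; in this step a carbon-carbon bond forms, a carbon-oxygen bond forms, a carbon-oxygen bond breaks and a carbon-carbon double bond becomes a single bond; the members are steps that start from two molecules, taken from a public data set and computed anew. In the steps of one class the same bonds change and the same ones share an atom; the members have at most 10 non-hydrogen atoms. Each carbon of the enamine's double bond receives one new partner from the imidate. C3, the carbon with the amino group, is joined to C8, and the C8-C3 bond is the new carbon-carbon bond. C6, the carbon with the methyl group, is joined to O1, and the O1-C6 bond is the new carbon-oxygen bond. The C8-O1 bond breaks, which parts the methoxy group from C8, and C3-C6 drops to a single bond. At the saddle point the reacting atoms C3, C6, O1 and C8 form a ring of four atoms. In the product `[H]/N=[CH:8]/[CH:3](N)[CH:6](C)[O:1]C`, C3 now bears the amino group, a hydrogen and the imine carbon C8, and C6 bears the methyl group, a hydrogen and the methoxy group. Geometries from B3LYP-D3(BJ)/def2-SVP; on them electronic energies in the gas phase, barriers from the separated molecules. This step's barrier reads 71.9 kcal/mol at M06-2X/def2-TZVP and 69.4 kcal/mol at ωB97M-V/def2-TZVP, a move by -2.5 kcal/mol. That move has a median of -2.8 kcal/mol in its class (179 steps computed alike) and runs from -4.1 kcal/mol to -1.7 kcal/mol in eight of ten: this step lies inside that span. What carries over to a next step computed alike is the barrier at M06-2X/def2-TZVP plus the class's median, with an allowance of 1.3 kcal/mol, as an estimate of the barrier at ωB97M-V/def2-TZVP: the sum lay that near in eight of ten or more of the steps counted. Taken as it is, this step's barrier at M06-2X/def2-TZVP misses the one at ωB97M-V/def2-TZVP by 2.5 kcal/mol; adding the median gives 69.1 kcal/mol and leaves 0.3 kcal/mol: within the allowance. The 179 steps counted include this step.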